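Start with what you can read off the drawing: `O=C1CC[N+:2](=[CH2:6])[N-:1]1.C[C:4](C1CC1)=[CH2:3]>>C[C@@:4]1(C2CC2)[CH2:6][N:2]2CCC(=O)[N:1]2[CH2:3]1`. In the first molecule, C6 is a methylene end, double-bonded to N2, which carries the positive charge. N1 carries the negative charge and is bonded to N2 and to the ring's carbonyl carbon. In the alkene, C3 is a methylene end, while C4 bears a methyl group and a cyclopropyl group.

The step drawn here, read from left to right, is a 1,3-dipolar cycloaddition of an azomethine imine to an alkene.

What must change? C6-C4 forms and N1-C3 forms. C6-N2 drops to a single bond, and C4-C3 drops to a single bond. The product, `C[C@@]1(C2CC2)CN2CCC(=O)N2C1`, has two five-membered rings that share a nitrogen-nitrogen bond.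

How high should the climb be? The forecaster reasoned that C6 must come up against the methyl and cyclopropyl groups at C4. That approach, an unactivated alkene and an amide-stabilized dipole should push the barrier up. The cyclopropyl group should offset some of that cost by stabilizing partial positive character at C4.

And what about the energy released? Trading two pi bonds for two sigma bonds and closing a new ring should make the step strongly downhill. The forecaster reasoned that the lost delocalization over the amide and the new quaternary center should trim that gain.

Now you need a convention for the numbers. Unless the sentence names something else, read every energy as electronic energy at ωB97M-V/def2-TZVP on geometries from B3LYP-D3(BJ)/def2-SVP in the gas phase and every barrier as measured from the separated molecules.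

So how high is the climb? The calculation arrives at a barrier that comes to 12.8 kcal/mol above the separated molecules, in electronic energy at ωB97M-V/def2-TZVP//B3LYP-D3(BJ)/def2-SVP in the gas phase. The blind forecast of 21.0 kcal/mol for the barrier in electronic energy above the separated molecules at ωB97M-V/def2-TZVP//B3LYP-D3(BJ)/def2-SVP in the gas phase turned out 8.2 kcal/mol too high.

Where do you start counting? The two molecules can also begin as a pair, at the minimum on the reactant end of the path. From there you get a barrier that comes to 19.1 kcal/mol above the complex of the two partners, in electronic energy at ωB97M-V/def2-TZVP//B3LYP-D3(BJ)/def2-SVP in the gas phase. How far apart do the two zeros lie? Counted from the complex of the two partners the barrier in electronic energy at B3LYP-D3(BJ)/def2-SVP in the gas phase is 7.5 kcal/mol higher than counted from the separated molecules. One caution: in a basis of this size each partner borrows the other's basis functions once the two are close, which lowers the complex and the transition state by a few kcal/mol against the separated molecules (basis-set superposition).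

Now keep the structures and change the method. What do you see? One set of structures, the saddle point and the minima on both sides as optimised at B3LYP-D3(BJ)/def2-SVP, gives a barrier in electronic energy above the separated molecules in the gas phase of 8.0 kcal/mol at B3LYP-D3(BJ)/def2-SVP, 11.1 kcal/mol at M06-2X/6-311+G(d,p), 11.7 kcal/mol at ωB97X-D/6-311+G(d,p) and 12.8 kcal/mol at ωB97M-V/def2-TZVP. Take the first comparison: from B3LYP-D3(BJ)/def2-SVP to M06-2X/6-311+G(d,p)//B3LYP-D3(BJ)/def2-SVP the barrier, counted from the separated molecules, rises by 3.1 kcal/mol; both barriers are in electronic energy in the gas phase. Then the second: from B3LYP-D3(BJ)/def2-SVP to ωB97X-D/6-311+G(d,p)//B3LYP-D3(BJ)/def2-SVP the barrier, counted from the separated molecules, rises by 3.7 kcal/mol; both barriers are in electronic energy in the gas phase.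

Last, surround the molecules with a continuum. Going from the gas phase to a conductor-like polarizable continuum model of acetonitrile at B3LYP-D3(BJ)/def2-SVP, in electronic energy, raises the barrier, counted from the separated molecules, by 4.7 kcal/mol, while going from the gas phase to the SMD (solvation model based on density) continuum model of acetonitrile at B3LYP-D3(BJ)/def2-SVP, in electronic energy, raises the barrier, counted from the separated molecules, by 4.4 kcal/mol. Now the other medium: going from the gas phase to a conductor-like polarizable continuum model of toluene at B3LYP-D3(BJ)/def2-SVP, in electronic energy, raises the barrier, counted from the separated molecules, by 2.5 kcal/mol, and going from the gas phase to the SMD (solvation model based on density) continuum model of toluene at B3LYP-D3(BJ)/def2-SVP, in electronic energy, raises the barrier, counted from the separated molecules, by 2.4 kcal/mol.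

Where does the step lead? The step delivers a reaction energy of -43.3 kcal/mol between the separate, relaxed molecules of the two sides, in electronic energy at ωB97M-V/def2-TZVP//B3LYP-D3(BJ)/def2-SVP in the gas phase. The blind forecast of -32.0 kcal/mol for the reaction energy in electronic energy between the separate, relaxed molecules of the two sides at ωB97M-V/def2-TZVP//B3LYP-D3(BJ)/def2-SVP in the gas phase turned out 11.3 kcal/mol too high. The path shows a reaction energy of -37.0 kcal/mol between the minima at the two ends of the path, in electronic energy at ωB97M-V/def2-TZVP//B3LYP-D3(BJ)/def2-SVP in the gas phase. A second method gives a reaction energy of -33.2 kcal/mol between the minima at the two ends of the path, in electronic energy at B3LYP-D3(BJ)/def2-SVP in the gas phase.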